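`C[O:6][C:8][CH2:4]c1ccco1`

H4-C4 has to break and H4-C8 has to form in `C[O:6][C:8][CH2:4]c1ccco1>>C[O:6]/[CH:8]=[CH:4]/c1ccco1`. The step drawn here, read from left to right, is a 1,2-shift of hydrogen in a singlet carbene. C4 carries the furan ring and starts with two hydrogens, H4 among them; it ends with one. C8 carries the methoxy oxygen O6, is joined to C4 and holds no hydrogen on the left; on the right it holds H4. C4-C8 rises to a double bond.

What stands behind the numbers that come next? The saddle point and the minima on both sides were optimised at B3LYP-D3(BJ)/def2-SVP in the gas phase, and every other level in this text is a single point on those geometries. What does each of those levels do to the barrier for H4 on its way from C4 to C8? How high is that barrier at each level? And what is the reaction energy at each?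

The convention comes before any energy: barriers are counted from the reactant at its lowest located minimum; unless something else is named they are given in electronic energy, in the gas phase, at B3LYP-D3(BJ)/def2-SVP. What, then, does the dispersion term do to the barrier? In the calculation, at B3LYP-D3(BJ)/def2-SVP, in electronic energy, the D3(BJ) dispersion term moves the barrier, counted from the reactant at its lowest located minimum, by 0.3 kcal/mol, which counts as about the same.

Now a change of basis set alone, with the dispersion term kept. What does that do at this saddle point? For this step, in electronic energy in the gas phase, the change from B3LYP-D3(BJ)/def2-SVP to B3LYP-D3(BJ)/def2-TZVP//B3LYP-D3(BJ)/def2-SVP raises the barrier, counted from the reactant at its lowest located minimum, by 1.3 kcal/mol.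

Next comes a level with another functional on the same basis set. What does that change do? Here, in electronic energy in the gas phase, the change from B3LYP-D3(BJ)/def2-SVP to PBE0-D3(BJ)/def2-SVP//B3LYP-D3(BJ)/def2-SVP lowers the barrier, counted from the reactant at its lowest located minimum, by 1.9 kcal/mol.

The last level in the series differs in functional and in basis set alike. What does it do to the barrier? For the carbene, in electronic energy in the gas phase, the change from B3LYP-D3(BJ)/def2-SVP to M06-2X/6-31G(d)//B3LYP-D3(BJ)/def2-SVP raises the barrier, counted from the reactant at its lowest located minimum, by 2.7 kcal/mol.

With the shifts settled, how high is the barrier itself? The calculation puts the step at an 18.7 kcal/mol barrier in electronic energy above the reactant at its lowest located minimum at B3LYP-D3(BJ)/def2-SVP in the gas phase. Next stands an 18.4 kcal/mol barrier in electronic energy above the reactant at its lowest located minimum at B3LYP/def2-SVP//B3LYP-D3(BJ)/def2-SVP in the gas phase. The following single point gives a 20.0 kcal/mol barrier in electronic energy above the reactant at its lowest located minimum at B3LYP-D3(BJ)/def2-TZVP//B3LYP-D3(BJ)/def2-SVP in the gas phase. Then comes a 16.8 kcal/mol barrier in electronic energy above the reactant at its lowest located minimum at PBE0-D3(BJ)/def2-SVP//B3LYP-D3(BJ)/def2-SVP in the gas phase. The series closes with a 21.4 kcal/mol barrier in electronic energy above the reactant at its lowest located minimum at M06-2X/6-31G(d)//B3LYP-D3(BJ)/def2-SVP in the gas phase.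

One question is left, and it concerns the two ends of the path: what energy separates `CO[C]Cc1ccco1` from `CO/C=C/c1ccco1`? The step has a -56.8 kcal/mol reaction energy in electronic energy between the separate, relaxed molecules of the two sides at B3LYP-D3(BJ)/def2-SVP in the gas phase. Beside it stands a -56.8 kcal/mol reaction energy in electronic energy between the separate, relaxed molecules of the two sides at B3LYP/def2-SVP//B3LYP-D3(BJ)/def2-SVP in the gas phase. The next single point yields a -54.6 kcal/mol reaction energy in electronic energy between the separate, relaxed molecules of the two sides at B3LYP-D3(BJ)/def2-TZVP//B3LYP-D3(BJ)/def2-SVP in the gas phase. After that comes a -57.8 kcal/mol reaction energy in electronic energy between the separate, relaxed molecules of the two sides at PBE0-D3(BJ)/def2-SVP//B3LYP-D3(BJ)/def2-SVP in the gas phase. The series ends with a -54.2 kcal/mol reaction energy in electronic energy between the separate, relaxed molecules of the two sides at M06-2X/6-31G(d)//B3LYP-D3(BJ)/def2-SVP in the gas phase.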